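In `CC[S:5]([CH2:6][CH3:9])=[N:1]C(=O)c1ccco1`, sulfur S5 carries two ethyl groups and a double bond to N1, and N1 carries a carbonyl group whose carbon is joined to a furan ring, at the ring carbon next to the ring oxygen. The labelled ethyl group runs from C6, a methylene carbon on sulfur, to the methyl carbon C9, and H9 is one of the three hydrogens on C9. The step is drawn as `CC[S:5]([CH2:6][CH3:9])=[N:1]C(=O)c1ccco1>>[CH2:9]=[CH2:6].CC[S:5][NH:1]C(=O)c1ccco1`.

As drawn, from left to right, this step is a syn elimination of a sulfilimine over five centres, the nitrogen taking the beta hydrogen, giving an alkene and a sulfenamide.

One molecule stands on the left and two stand on the right. The alkene `[CH2:9]=[CH2:6]` is ethene, built from C9 and C6, each a methylene end. The sulfenamide `CC[S:5][NH:1]C(=O)c1ccco1` holds S5, N1 and H9 in one molecule. H9 passes from C9 to N1: H9-N1 forms and H9-C9 breaks. C6-S5 breaks as well, and C9-C6 rises to a double bond. The bond between sulfur and nitrogen is drawn double on the left and single on the right. Sulfur has three bonded partners on the left and two on the right. N1 has two on the left, S5 and the carbonyl carbon, and three on the right, with the former H9 as the third. No formal charge is drawn on either side.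

The energies are electronic, in the gas phase; each reaction energy is taken between the separate, relaxed molecules of the two sides; both levels are run on one set of geometries, from B3LYP-D3(BJ)/def2-SVP. At B3LYP/def2-SVP this step's reaction energy is -7.4 kcal/mol; at B3LYP-D3(BJ)/def2-SVP it is -1.7 kcal/mol; that is a shift of +5.7 kcal/mol. In this class, with 95 steps counted, shifts run from +5.5 kcal/mol to +9.0 kcal/mol in eight cases of ten, with a median of +6.2 kcal/mol; among those counted, this step lies inside that span. For a further step of this class, the estimate of the reaction energy at B3LYP-D3(BJ)/def2-SVP is the value at B3LYP/def2-SVP plus 6.2 kcal/mol, with a margin of 2.8 kcal/mol, as far as that span reaches from the median; it is the shift's spread that the margin measures: how near either level comes to the true value is another matter. This step by the rule: -7.4 kcal/mol plus 6.2 kcal/mol comes to -1.2 kcal/mol; the value computed at B3LYP-D3(BJ)/def2-SVP is -1.7 kcal/mol, a gap of 0.5 kcal/mol, inside the margin; the rule aside, 5.7 kcal/mol separates the value at B3LYP/def2-SVP from the value at B3LYP-D3(BJ)/def2-SVP. On the same geometries the more reliable ωB97M-V/def2-TZVP gives this step a reaction energy of +2.9 kcal/mol. In electronic energy the step is therefore uphill, not downhill.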